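`N#CC[C:5]#[N+:1][S-:4].C[C:3](C)=[CH:9]C=O`

Two bonds have to be made, C5-C3 and S4-C9, in the reaction `N#CC[C:5]#[N+:1][S-:4].C[C:3](C)=[CH:9]C=O>>C[C:3]1(C)[C:5](CC#N)=[N:1][S:4][C@H:9]1C=O`. No bond is drawn as breaking. As drawn, C5-N1 goes from a triple bond to a double bond, and C3-C9 drops to a single bond. As drawn, from left to right, this step is a 1,3-dipolar cycloaddition of a nitrile sulfide to an alkene.

What does the drawing really say? On the left stands a row of three atoms, C5, N1 and S4. C5 is joined to N1 by the triple bond, N1 has the positive formal charge and S4 the negative one. C5 also bears a methylene group that ends in a cyano group, and none of the bonds in that side chain is drawn as changing. In the other partner, C3 and C9 are joined by a double bond. C3 bears two methyl groups, and C9 bears one hydrogen and the aldehyde group. The two ends of the row meet the two ends of that double bond: C5 goes to the carbon with the two methyl groups, S4 to the carbon with the aldehyde group. Counting round the drawn product gives a five-membered ring of three carbons, one nitrogen and one sulfur.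

The structures leave several things open. How high is the climb from the complex of the two partners? Where on the path does the top of that climb lie? In how many stages do the bonds change? Where does each new bond reach the middle of its change? And how far does the top still stand above the product end? Each of these needs a number, and a drawing holds none.

Two conventions have to be settled ahead of any number. The level is B3LYP-D3(BJ)/def2-SVP in the gas phase and the energies are given in electronic energy, unless something else is named; a barrier is counted from the complex of the two partners. The bond orders are of Wiberg's kind, in the IAO basis.

Now to the path itself. What there is to look at in the molecule is the pair of gaps, one between C5 and C3, the other between S4 and C9. 2% into the stretch of the path in which the bonds change, the electronic energy at B3LYP-D3(BJ)/def2-SVP in the gas phase stands at 10.5 kcal/mol above the complex of the two partners; C5-C3 is 2.65 Å long (bond order 0.06), S4-C9 is 2.99 Å long (0.05).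

What remains to be known is the top of the climb. How high is it? The calculation finds a barrier of 15.2 kcal/mol in electronic energy above the complex of the two partners at B3LYP-D3(BJ)/def2-SVP in the gas phase. Beside it stands a barrier of 18.3 kcal/mol in electronic energy above the complex of the two partners at ωB97M-V/def2-TZVP//B3LYP-D3(BJ)/def2-SVP in the gas phase.

A height leaves open where on the path the top sits. The transition state lies at 29% of the stretch of the path in which the bonds change. Judged by how far the bond changes have come, the transition state is early.

In how many stages does the change run? Along the path the bonds change in one stage. Each new bond still has to be followed by itself. Where does each reach the middle of its change? C5-C3 reaches half of its change at 40% of the stretch of the path in which the bonds change, and S4-C9 reaches half of its change at 52% of that stretch.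

Now the molecule at the saddle point: what do the same two gaps look like there? 29% into the stretch of the path in which the bonds change, the electronic energy at B3LYP-D3(BJ)/def2-SVP in the gas phase stands at 15.2 kcal/mol above the complex of the two partners; C5-C3 is 2.23 Å long (bond order 0.30), S4-C9 is 2.80 Å long (0.20). The point at 29% of that stretch is not the path's end: its energy stands 46.7 kcal/mol above the minimum at the product end of the path. The step carries a reaction energy of -31.5 kcal/mol in electronic energy between the minima at the two ends of the path at B3LYP-D3(BJ)/def2-SVP in the gas phase. B3LYP-D3(BJ)/def2-SVP puts this step's reaction energy too high: on the same geometries ωB97M-V/def2-TZVP gives -43.6 kcal/mol.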